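What could the forecaster see, and what not? It saw the drawn structures, the list of bonds that change, the level and the medium. It saw no number of the calculation.

What do the structures show? The reactants are the ketone `C[C:4](=[O:3])[CH:8](C)[N:6](C)O` and water, `[OH2:5]`. The product is one molecule, `C[C:4]([OH:3])([N:6](C)O)[CH:8](C)[OH:5]`. In the reactant N6 is bonded to C8, the neighbour of the carbonyl carbon C4. In the product N6 is bonded to C4, and C8 bears a hydroxyl group whose oxygen is O5.

Which bonds change? C4-N6 forms, O3-H5 forms and C8-O5 forms. O5-H5 breaks and C8-N6 breaks. C4-O3 drops to a single bond. The reacting atoms form a ring of six atoms at the transition state.

How did the forecaster picture the event? The forecaster pictured N6 bridging the two carbons, partly bonded to both. It reasoned that the one water molecule would have to reach from C8 to O3, and that this should make the transfer of H5 geometrically awkward.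

What did this suggest for the barrier? The forecaster thought the two methyl groups would help the carbons carry partial positive charge only a little. It reasoned that the hydroxyl group on N6 would make the nitrogen a weaker nucleophile. The forecaster judged that the product would give little thermodynamic pull, so it expected a high barrier.

What did it suggest for the geometry? The forecaster expected N6 to sit roughly in the middle between C8 and C4, with a correspondingly long C4-N6 distance. It expected H5 to be substantially transferred toward O3. The forecaster reasoned that bonds would form and break to comparable extents, so it guessed a central transition state.

What does the saddle point look like? The calculation gives 1.53 Å for C4-N6 and 1.53 Å for O3-H5 and 2.09 Å for C8-O5 and 1.05 Å for O5-H5 and 2.05 Å for C8-N6 at the transition state.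

How far has each bond changed there? A word on terms: by bond order is meant the Wiberg bond order in the IAO basis, by charge the IAO charge, at B3LYP-D3(BJ)/def2-SVP on the data set's geometries. For the two bonds of the nitrogen, C4-N6 has made 78% of its change in bond order at the transition state, and C8-N6 has made 63% of its change in bond order. For the bonds of the water molecule, C8-O5 has made 32% of its change in bond order, O5-H5 has made 29% of its change in bond order, and O3-H5 has made 28% of its change in bond order. Nitrogen set beside hydrogen: at the transition state, C4-N6 is further along than O3-H5, and at the transition state, O5-H5 is less advanced than C8-N6. Over all five, on average the several forming and breaking bonds stand at 46% of their change in bond order at the transition state. The carbonyl bond shows a C4-O3 bond order of 1.15.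

Where does the charge sit? The calculation gives a charge of -0.67 e on O3 and a charge of 0.32 e on C4.

How high is the barrier? On the convention: what follows is electronic energy at B3LYP-D3/TZVP in the gas phase wherever nothing else is named, with each barrier counted from the separate reactants, each as the data set optimised it on its own. Bond orders and charges are ours, at B3LYP-D3(BJ)/def2-SVP on the geometries of the RGD1 data set; the energies are that set's own, at B3LYP-D3/TZVP; the set assigned the saddle point to this reaction with a trained classifier, and it reports no path followed from it at a DFT level. The calculation gives a barrier in electronic energy at B3LYP-D3/TZVP in the gas phase (above the separate reactants, each as the data set optimised it on its own) that comes to 46.7 kcal/mol. The two sides differ by a -4.6 kcal/mol reaction energy in electronic energy at B3LYP-D3/TZVP in the gas phase (between the molecules of the two sides, each as the data set optimised it on its own). For the way back the calculation gives a 51.3 kcal/mol reverse barrier in electronic energy at B3LYP-D3/TZVP in the gas phase (above the product as the data set optimised it on its own).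

What became of each item? On the barrier: the blind forecast of 50.0 kcal/mol for the barrier in electronic energy at B3LYP-D3/TZVP in the gas phase (above the separate reactants, each as the data set optimised it on its own) came out 3.3 kcal/mol too high. On the new bond to nitrogen: the blind forecast of 2.05 Å for C4-N6 at the transition state came out 0.52 Å too long. On the new bond to hydrogen: the forecast of 1.30 Å for O3-H5 came out 0.23 Å too short. On the position of the transition state: the blind forecast that the transition state would be central holds: the transition state is central.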